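In `C[C:7]#[CH:8].CC(C)C[S:3][OH:2]>>CC(C)C[S@@:3]([C:7](C)=[CH2:8])=[O:2]`, C7 of the alkyne carries a methyl group, C8 at the other end of the triple bond carries one hydrogen, S3 of the sulfenic acid carries an isobutyl group, and O2 on that sulfur carries H2. The step drawn here, read from left to right, is a syn addition of a sulfenic acid to an alkyne over five centres, giving the vinyl sulfoxide. The alkyne is `[CH:8]#[C:7]C` and the sulfenic acid is `CC(C)C[S:3][OH:2]`. Two bonds form and one breaks: the O2-H2 bond breaks, the C8-H2 bond forms, and the C7-S3 bond forms in the same step. The C8-C7 bond drops to a double bond. In the product `[CH2:8]=[C:7](C)[S@@:3](=[O:2])CC(C)C`, C7 bears S3, C8 is a methylene end holding the former H2 and its original hydrogen, and the link from S3 to O2 is drawn double. The two barriers told here count from the separated molecules; in this class two molecules meet at the saddle point; all at B3LYP-D3(BJ)/def2-SVP in the gas phase, the geometries and harmonic frequencies too. No vibration is ever at rest; what all of them keep at absolute zero is the zero-point energy, and its change enters the barrier. This step's barrier is 7.9 kcal/mol in electronic energy and 6.5 kcal/mol with zero-point energy: a correction of -1.4 kcal/mol. 338 steps of the class are counted: their median correction is -1.3 kcal/mol, and four of five run from -1.6 kcal/mol to -0.7 kcal/mol; this step's correction lies inside that range. On a further step of the class take 1.3 kcal/mol off the electronic barrier and keep a margin of 0.6 kcal/mol: that held in at least four of five counted steps. Tried on this step: 7.9 kcal/mol with 1.3 kcal/mol taken off comes to 6.6 kcal/mol; the calculation gives 6.5 kcal/mol: 0.1 kcal/mol off, inside the margin.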